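A: The groups first, in the step as drawn: `CC(C)c1c[c:2]([O:3][CH2:11][CH:6]=[CH2:8])[cH:9][cH:1][cH:10]1>>CC(C)C1=C[C:2](=[O:3])[C@H:9]([CH2:8][CH:6]=[CH2:11])[CH:1]=[CH:10]1`. On the left, the ring carbon C2 carries O3, and O3 carries the allyl chain through its methylene carbon C11. C6 is the middle carbon of that chain, and C8 is its terminal methylene. C9 is bonded to C2 and C1 and bears one hydrogen. The isopropyl group stands on the ring carbon bonded to C10, meta to C2.

B: Which bonds change as drawn?

A: C9-C8 forms and O3-C11 breaks. C2-O3 rises to a double bond, C11-C6 rises to a double bond, and C6-C8 drops to a single bond. At the transition state six atoms, C9, C2, O3, C11, C6 and C8, form a ring in a boat shape. The step drawn here, read from left to right, is a Claisen-type [3,3]-sigmatropic rearrangement of an allyl vinyl or allyl aryl ether, sulfide or amine.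

B: What should one expect from the structures alone?

A: The forecaster reasoned that losing the benzene ring would make the step costly. It thought a boat would add to that cost. The forecaster expected a single stage with both bond changes coupled. The forecaster reasoned that O3-C11 would change before C9-C8. The forecaster expected the step to cost energy overall, so it reasoned that the transition state would lie late.

B: Then let us follow the path.

A: What follows is electronic energy at B3LYP-D3(BJ)/def2-SVP in the gas phase, with each barrier counted from the minimum at the reactant end of the path, wherever nothing else is named. Charges are IAO charges and bond orders are Wiberg bond orders in the IAO basis.

B: How do C9-C8 and O3-C11 stand at the first point?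

A: Once 4% of the stretch of the path in which the bonds change lies behind, the electronic energy at B3LYP-D3(BJ)/def2-SVP in the gas phase has come to 16.6 kcal/mol above the minimum at the reactant end of the path; C9-C8 measures 2.68 Å (bond order 0.03), O3-C11 measures 1.54 Å (0.85).

B: Where does the transition state lie on that stretch?

A: The transition state comes at 54% of the stretch of the path in which the bonds change.

B: And what do C9-C8 and O3-C11 look like there?

A: Once 54% of the stretch of the path in which the bonds change lies behind, the electronic energy at B3LYP-D3(BJ)/def2-SVP in the gas phase has come to 37.2 kcal/mol above the minimum at the reactant end of the path; C9-C8 measures 2.28 Å (bond order 0.34), O3-C11 measures 2.19 Å (0.26).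

B: Now the place of that saddle between the two ends.

A: The blind forecast that the transition state would be late does not hold: at the transition state the two forming and breaking bonds stand, on average, at 54% of their change in bond order; under 40% counts as early and over 60% as late, so it is central; the per cent of the stretch measures something else, the place on the way.

B: Do the two bonds change together or one after the other?

A: The blind forecast that O3-C11 would change before C9-C8 along the path holds: along the path O3-C11 changes before C9-C8. O3-C11 is half changed at 36% of the stretch of the path in which the bonds change, and C9-C8 is half changed at 64% of that stretch.

B: How many stages does the path have?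

A: The blind forecast that the path would run in one stage holds: the path has a single stage.

B: How high is the saddle?

A: The calculation gives a barrier that comes to 44.1 kcal/mol in electronic energy above the minimum at the reactant end of the path at ωB97M-V/def2-TZVP//B3LYP-D3(BJ)/def2-SVP in the gas phase. For the path itself the figure is a barrier that comes to 37.2 kcal/mol in electronic energy above the minimum at the reactant end of the path at B3LYP-D3(BJ)/def2-SVP in the gas phase. The blind forecast of 38.0 kcal/mol for the barrier in electronic energy above the minimum at the reactant end of the path at B3LYP-D3(BJ)/def2-SVP in the gas phase came out 0.8 kcal/mol too high, which counts as a hit.

B: The point at 54% of the stretch of the path in which the bonds change is not the path's end: its energy stands 27.0 kcal/mol above the minimum at the product end of the path.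

A: The step carries a 10.2 kcal/mol reaction energy in electronic energy between the minima at the two ends of the path at B3LYP-D3(BJ)/def2-SVP in the gas phase.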